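`C[Se@@:4](=[O:9])[C:8](C)(C)[CH:1](CC#N)CC#N`

Start at the selenium. Se4 carries a methyl group, the doubly bonded O9 and the carbon C8. C8 also bears two methyl groups, and its neighbour C1 carries two cyanomethyl arms and H1. The whole step, with its reacting atoms labelled, is `C[Se@@:4](=[O:9])[C:8](C)(C)[CH:1](CC#N)CC#N>>C[Se:4][OH:9].C[C:8](C)=[C:1](CC#N)CC#N`. The step drawn here, read from left to right, is a selenoxide syn elimination.

Comparing the two sides of the equation settles which bonds are involved. H1 moves from C1 to O9: H1-O9 forms, and H1-C1 and C8-Se4 break. As drawn, C1-C8 rises to a double bond and Se4-O9 drops to a single bond. The right-hand side holds two molecules, one with Se4, O9 and H1, the other with C1 and C8. In the optimised transition state, the reacting atoms Se4, O9, H1, C1 and C8 form a ring of five atoms. The drawing leaves open the position of the transition state, the height of the barrier and the timing of the bonds H1-C1 and H1-O9.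

Two conventions apply. What follows is electronic energy at B3LYP-D3(BJ)/def2-SVP in the gas phase, with each barrier counted from the minimum at the reactant end of the path, wherever nothing else is named. The bond orders are of Wiberg's kind, in the IAO basis and the charges are IAO charges.

The bonds to look at on the climb are H1-O9, H1-C1 and C8-Se4. At 2% of the stretch of the path in which the bonds change, the electronic energy at B3LYP-D3(BJ)/def2-SVP in the gas phase is 2.8 kcal/mol above the minimum at the reactant end of the path, with H1-O9 at 1.79 Å (bond order 0.10), H1-C1 at 1.12 Å (0.82), C8-Se4 at 2.20 Å (0.72).

Where does the transition state lie? The transition state lies at 41% of the stretch of the path in which the bonds change. How high is that point? The calculation gives an 11.6 kcal/mol barrier at B3LYP-D3(BJ)/def2-SVP in the gas phase, in electronic energy, above the minimum at the reactant end of the path, and beside it stands an 18.8 kcal/mol barrier at ωB97M-V/def2-TZVP//B3LYP-D3(BJ)/def2-SVP in the gas phase, in electronic energy, above the minimum at the reactant end of the path. How far have the three bonds come there? The three forming and breaking bonds have made 44% of their change in bond order at the transition state, on average: by that measure (under 40% early, over 60% late) it is central; where it lies on the way, in per cent of the stretch, is another measure.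

Do H1-C1 and H1-O9 change together, or one after the other? Along the path H1-C1 and H1-O9 change together, and at the transition state, H1-C1 and H1-O9 are about equally far along. Where on the stretch does each of the three bonds reach the middle of its change? H1-O9 is half changed at 42% of the stretch of the path in which the bonds change, H1-C1 is half changed at 41% of that stretch, and C8-Se4 is half changed at 43% of that stretch. The path runs in one stage.

Beyond the transition state, attention stays on H1-O9, H1-C1 and C8-Se4. At 98% of the stretch of the path in which the bonds change, the electronic energy at B3LYP-D3(BJ)/def2-SVP in the gas phase is 5.1 kcal/mol below the minimum at the reactant end of the path, with H1-O9 at 0.98 Å (bond order 0.82), H1-C1 at 2.01 Å (0.05), C8-Se4 at 3.04 Å (0.05). The point at 98% of that stretch is not the path's end: its energy stands 7.0 kcal/mol above the minimum at the product end of the path. For the whole step, the calculation finds a -12.1 kcal/mol reaction energy at B3LYP-D3(BJ)/def2-SVP in the gas phase, in electronic energy, between the minima at the two ends of the path.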